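In `Cc1cccc(-[n:7]2[n:2][c:6](C)[o:8][c:5]2=O)c1` a phenyl group with a methyl group at its meta position sits on N7, and a methyl group sits on C6, while C5 bears a carbonyl oxygen outside the ring. The reaction as drawn is `Cc1cccc(-[n:7]2[n:2][c:6](C)[o:8][c:5]2=O)c1>>Cc1cccc([N-:7][N+:2]#[C:6]C)c1.O=[C:5]=[O:8]`. The step drawn here, read from left to right, is a loss of carbon dioxide from a 1,3,4-oxadiazol-2(3H)-one to a nitrile imine.

The reactant is built on a five-membered ring of two adjacent nitrogen atoms, one oxygen atom and two carbon atoms. Going round that ring, N7 is joined to N2, N2 is doubly bonded to C6, C6 is joined to O8, O8 is joined to C5, and C5 closes the ring back to N7. Neither ring nitrogen carries a formal charge in the reactant. Two ring bonds break in this step: C6-O8 and N7-C5. These two cuts divide the ring into a two-atom fragment, C5 and O8, and a three-atom fragment, N7, N2 and C6. C5-O8 rises to a double bond, and the carbonyl oxygen stays on C5, which gives `O=[C:5]=[O:8]` with two double bonds at C5. The other fragment is the open chain `C[C:6]#[N+:2][N-:7]c1cccc(C)c1`. In it C6 bears its methyl group and a triple bond to N2, N2 carries a formal positive charge, and N7 carries a formal negative charge and bears the phenyl group. The methyl group on the phenyl ring is bonded to no reacting atom.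

Counted from the reactant at its lowest located minimum: electronic energies, gas phase, geometries from B3LYP-D3(BJ)/def2-SVP throughout. Between B3LYP/def2-SVP and B3LYP-D3(BJ)/def2-SVP this step's barrier moves by +0.2 kcal/mol: from 54.1 kcal/mol to 54.3 kcal/mol. That move has a median of +0.1 kcal/mol in its class (35 steps computed alike) and runs from -0.1 kcal/mol to +0.2 kcal/mol in eight of ten: this step lies at the upper edge of that span. The class's median move, +0.1 kcal/mol, is small: what counts on a next step of this class computed alike is the allowance: the barrier at B3LYP/def2-SVP with the median added came within 0.2 kcal/mol of the barrier at B3LYP-D3(BJ)/def2-SVP in eight of ten or more of these steps. Tried on this step: 54.2 kcal/mol expected, 54.3 kcal/mol found at B3LYP-D3(BJ)/def2-SVP: off by 0.1 kcal/mol, inside the allowance.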